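`COc1cccc([C:1]#[CH:5])c1.C1CO[BH:2]O1`

Three bonds are your business today, C5-B2, C1-H2 and B2-H2, and you read them off this reaction: `COc1cccc([C:1]#[CH:5])c1.C1CO[BH:2]O1>>COc1cccc(/[CH:1]=[CH:5]/[B:2]2OCCO2)c1`. The step drawn here, read from left to right, is a hydroboration of an alkyne by a free monomeric borane, boron and hydrogen adding to one side over four centres. What do you have on the left? The alkyne `[CH:5]#[C:1]c1cccc(OC)c1` is a benzene ring carrying a methoxy group and an ethynyl group, with one ring carbon between them. C1 is the alkyne carbon bonded to the ring, and C5 is the alkyne carbon at the open end, with one hydrogen on it. The borane `[BH:2]1OCCO1` is a five-membered ring of one boron, two oxygens and two methylene carbons. B2 stands between the two ring oxygens and carries H2. What do you have on the right? One molecule, `COc1cccc(/[CH:1]=[CH:5]/[B:2]2OCCO2)c1`. Which bonds are new? C5-B2 forms, and C1-H2 forms. Which bond is gone? B2-H2 breaks, and H2 passes from B2 to C1. C1 and C5, joined by a triple bond on the left, are joined by a double bond on the right. What sits at each end of that double bond? C1 carries the benzene ring and the former H2, and C5 carries its own hydrogen and B2. How does the drawing arrange them? The benzene ring and the boron ring stand trans, on opposite sides of the double bond. B2 now has C5 and the two ring oxygens as its neighbours. Both levels are run on one set of geometries, from B3LYP-D3(BJ)/def2-SVP; the energies are electronic, in the gas phase; reaction energies are differences between the separate, relaxed molecules of the two sides. For this step the calculation gives a reaction energy of -48.3 kcal/mol at M06-2X/def2-TZVP and of -50.2 kcal/mol at ωB97M-V/def2-TZVP: a shift of -1.9 kcal/mol. In this class, with 155 steps counted, the shift has its median at -1.9 kcal/mol; -2.3 kcal/mol to -1.5 kcal/mol holds eight of ten; this step, one of those counted, lies inside that span. As to a further step of the class, take 1.9 kcal/mol off its reaction energy at M06-2X/def2-TZVP to estimate the one at ωB97M-V/def2-TZVP, usually to within 0.4 kcal/mol, that span's farthest reach from its median; the margin tells how well the one level can stand in for the other in this class, not how accurate either is. Worked on this step, -48.3 kcal/mol less 1.9 kcal/mol makes -50.2 kcal/mol: the value at ωB97M-V/def2-TZVP, to the tenth; if the 1.9 kcal/mol is left out, the gap comes to 1.9 kcal/mol.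

How often such an estimate holds was counted on some computed cases of the class; for further cases it may hold less often.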